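In `CN(C)C(=O)[C:1]1=[CH:12][CH2:6][CH2:13][CH:4]=[CH:8]1.[CH2:10]=[CH2:11]>>CN(C)C(=O)[c:1]1[cH:12][cH:6][cH:13][cH:4][cH:8]1.[CH3:10][CH3:11]`, the bonds to be made are H6-C10 and H13-C11, and the bonds to be broken are H6-C6 and C13-H13. As drawn, from left to right, this step is a transfer of two hydrogens from a dihydroarene to an alkene, drawn as one step. The dihydroarene is a six-membered carbocycle, with C1, C12, C6, C13, C4 and C8 in ring order. It holds two double bonds, C1-C12 and C4-C8, linked through the single bond C8-C1, and two saturated ring atoms, C6 and C13, bonded to each other. C6 bears H6 and a second hydrogen, and C13 bears H13 and a second hydrogen, so the two hydrogens that leave stand on neighbouring ring atoms. C12, C4 and C8 each bear one hydrogen. C1 bears none: it carries the dimethylamide group, joined through the carbonyl carbon. C12 separates C1 from C6, and C13 stands opposite C1 in the ring. The other molecule is ethene, in which two methylene carbons, C10 and C11, are joined by a double bond and carry no substituent. H6 passes to C10 and H13 to C11, and C10-C11 drops to a single bond. In the ring, C6-C13, C6-C12, C13-C4 and C8-C1, all single as drawn, gain double-bond character, while C1-C12 and C4-C8 cease to be localised double bonds. New in the products are a benzene ring, with the dimethylamide group on C1 and one hydrogen on each of the other five ring carbons, and ethane, in which C10 and C11 are methyl carbons. On geometries from B3LYP-D3(BJ)/def2-SVP throughout: electronic energies in the gas phase, with barriers from the separated molecules. At B3LYP/def2-SVP this step's barrier is 27.6 kcal/mol, at B3LYP-D3(BJ)/def2-SVP 22.7 kcal/mol: a move by -4.9 kcal/mol. Over 32 steps of the class, computed alike, that change has a median of -8.2 kcal/mol; its middle eight tenths run from -10.6 kcal/mol to -5.3 kcal/mol: this step lies over the upper end of that span. A next step of this class computed alike: its barrier at B3LYP/def2-SVP plus the class's median, give or take 2.9 kcal/mol, is what to expect at B3LYP-D3(BJ)/def2-SVP: it held in eight of ten or more of these steps. This step's own sum, 19.4 kcal/mol, misses its barrier at B3LYP-D3(BJ)/def2-SVP by 3.3 kcal/mol: more than the allowance; taken as it is, the barrier at B3LYP/def2-SVP misses that at B3LYP-D3(BJ)/def2-SVP by 4.9 kcal/mol; this step is itself among the 32 steps counted. B3LYP-D3(BJ)/def2-SVP puts this step's barrier too low: on the same geometries ωB97M-V/def2-TZVP gives 33.9 kcal/mol.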